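Question: how does the barrier of the cycloaddition of `Br[c:4]1[cH:5][cH:8][cH:1]o1` with `O=C/[CH:7]=[CH:3]/Cl` differ among the levels applied to its saddle point?

The bonds change in a ring of six atoms at the saddle point: C4, C5, C8 and C1 of the bromofuran, C3 and C7 of the chloro-substituted enal. With labels the step is `Br[c:4]1o[cH:1][cH:8][cH:5]1.O=C/[CH:7]=[CH:3]/Cl>>O=C[C@@H:7]1[C@:4]2(Br)O[C@@H:1]([CH:8]=[CH:5]2)[C@H:3]1Cl`. C4 bears the bromine, C1 is the other carbon next to the ring oxygen, C7 bears the aldehyde group and C3 the chlorine. Two new bonds are drawn in the product. C4-C7 forms and C1-C3 forms. Within the furan, C4-C5 drops to a single bond, C8-C1 drops to a single bond, and C5-C8 rises to a double bond. In the enal, C7-C3 drops to a single bond. The product is the oxygen-bridged bicycle `O=C[C@H]1[C@H](Cl)[C@@H]2C=C[C@@]1(Br)O2`, and the saddle point is the exo one, with the enal s-cis.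

The saddle point and the minima on both sides were optimised at B3LYP-D3(BJ)/def2-SVP in the gas phase; every other level is a single point on those geometries. For all energies, what follows is electronic energy at B3LYP-D3(BJ)/def2-SVP in the gas phase wherever nothing else is named, with each barrier counted from the separated molecules.

What does going to each of the other levels do to the barrier, and how high is it then? The shifts come before the barriers, with the levels taken one functional after another. To begin the series, in electronic energy in the gas phase, the change from B3LYP-D3(BJ)/def2-SVP to B3LYP/def2-SVP//B3LYP-D3(BJ)/def2-SVP raises the barrier, counted from the separated molecules, by 10.0 kcal/mol. With the other small basis set, in electronic energy in the gas phase, the change from B3LYP-D3(BJ)/def2-SVP to B3LYP-D3(BJ)/6-31G(d)//B3LYP-D3(BJ)/def2-SVP moves the barrier, counted from the separated molecules, by 0.6 kcal/mol, which counts as about the same. For the next name in the series, in electronic energy in the gas phase, the change from B3LYP-D3(BJ)/def2-SVP to M06-2X/def2-TZVP//B3LYP-D3(BJ)/def2-SVP raises the barrier, counted from the separated molecules, by 5.4 kcal/mol. Two levels remain, which share a functional. As computed, in electronic energy in the gas phase, the change from B3LYP-D3(BJ)/def2-SVP to PBE0-D3(BJ)/def2-SVP//B3LYP-D3(BJ)/def2-SVP lowers the barrier, counted from the separated molecules, by 2.8 kcal/mol. On the same structures, in electronic energy in the gas phase, the change from B3LYP-D3(BJ)/def2-SVP to PBE0-D3(BJ)/def2-TZVP//B3LYP-D3(BJ)/def2-SVP moves the barrier, counted from the separated molecules, by 0.7 kcal/mol, which counts as about the same.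

Now the barriers themselves. The barrier in electronic energy above the separated molecules in the gas phase, always with the saddle point and the minima on both sides as optimised at B3LYP-D3(BJ)/def2-SVP, comes to 16.3 kcal/mol at B3LYP-D3(BJ)/def2-SVP, 26.3 kcal/mol at B3LYP/def2-SVP, 15.7 kcal/mol at B3LYP-D3(BJ)/6-31G(d), 21.7 kcal/mol at M06-2X/def2-TZVP, 13.5 kcal/mol at PBE0-D3(BJ)/def2-SVP and 17.0 kcal/mol at PBE0-D3(BJ)/def2-TZVP.

How does the energy of the bicycle stand against that of the two separate reactants? The geometry's own level yields a reaction energy in electronic energy between the separate, relaxed molecules of the two sides at B3LYP-D3(BJ)/def2-SVP in the gas phase that comes to -9.9 kcal/mol. The single points open with a reaction energy in electronic energy between the separate, relaxed molecules of the two sides at B3LYP/def2-SVP//B3LYP-D3(BJ)/def2-SVP in the gas phase that comes to 0.1 kcal/mol. Next stands a reaction energy in electronic energy between the separate, relaxed molecules of the two sides at B3LYP-D3(BJ)/6-31G(d)//B3LYP-D3(BJ)/def2-SVP in the gas phase that comes to -12.1 kcal/mol. Then comes a reaction energy in electronic energy between the separate, relaxed molecules of the two sides at M06-2X/def2-TZVP//B3LYP-D3(BJ)/def2-SVP in the gas phase that comes to -10.1 kcal/mol. The two remaining single points give a reaction energy in electronic energy between the separate, relaxed molecules of the two sides at PBE0-D3(BJ)/def2-SVP//B3LYP-D3(BJ)/def2-SVP in the gas phase that comes to -18.3 kcal/mol and a reaction energy in electronic energy between the separate, relaxed molecules of the two sides at PBE0-D3(BJ)/def2-TZVP//B3LYP-D3(BJ)/def2-SVP in the gas phase that comes to -13.8 kcal/mol.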